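`C[Si](C)(C)O[C:3]1=[CH:5][CH2:8][C:7](=O)[O:4][C@@H:1]1C`

In the reactant, a methyl group sits on C1, the neighbouring ring carbon C3 carries a trimethylsilyloxy group, and C7 carries a carbonyl oxygen as well as the ring oxygen O4: `C[Si](C)(C)O[C:3]1=[CH:5][CH2:8][C:7](=O)[O:4][C@@H:1]1C>>C[Si](C)(C)O/[C:3](=[CH:1]\C)[CH:5]=[CH2:8].O=[C:7]=[O:4]`. The step drawn here, read from left to right, is a retro-hetero-Diels-Alder loss of carbon dioxide from a 3,6-dihydro-2-pyranone to a diene. The left side holds one molecule, `C[C@H:1]1[O:4][C:7](=O)[CH2:8][CH:5]=[C:3]1O[Si](C)(C)C`, whose six-membered ring consists of five carbon atoms and one oxygen atom. The right side holds two molecules, the open-chain diene `[CH2:8]=[CH:5]/[C:3](=[CH:1]/C)O[Si](C)(C)C` and carbon dioxide `O=[C:7]=[O:4]`. Two ring bonds break, C8-C7 and C1-O4, and the ring is open. C7, O4 and the carbonyl oxygen make up the carbon dioxide, in which O4-C7 rises to a double bond. The other four ring atoms, C1, C3, C5 and C8, form the backbone of the diene. There, C5-C3, the double bond of the reactant's ring, drops to a single bond, while C8-C5 and C3-C1 each rise to a double bond. The right side has no bond between atoms that are unbonded on the left. C1 is a stereocentre as drawn in the reactant and an alkene carbon in the diene, where the C3-C1 double bond is drawn with the methyl group and the silyloxy oxygen on the same side. C8 is a ring methylene on the left and the methylene end of the diene on the right. Throughout this class one molecule becomes two; both reaction energies are taken between the separate, relaxed molecules of the two sides, the reactant side's energy being taken off the product side's; everything here is at B3LYP-D3(BJ)/def2-SVP in the gas phase, the geometries and harmonic frequencies too. A correction of -3.4 kcal/mol leads from this step's reaction energy of 3.1 kcal/mol in electronic energy to -0.3 kcal/mol with zero-point energy. The correction is a change in zero-point energy, the energy that every vibration keeps even at absolute zero: one molecule ends as two, so some vibrations have turned into free motion, and the product side holds less zero-point energy. Whatever the class, over 8,144 computed steps in which one molecule becomes two, the largest with 24 non-hydrogen atoms, the median correction is -3.8 kcal/mol, four in five from -5.0 kcal/mol to -2.4 kcal/mol; so a step of no known class is estimated by its electronic reaction energy less 3.8 kcal/mol, with 1.4 kcal/mol as the margin. The 492 steps counted for this class have their median correction at -3.6 kcal/mol, and four in five of the corrections lie between -3.9 kcal/mol and -3.3 kcal/mol; this step's own correction lies inside that range. On a further step of the class the estimate of the reaction energy with zero-point energy is its electronic reaction energy less 3.6 kcal/mol, give or take 0.3 kcal/mol, as far as that range reaches from the median; what the margin covers is the correction's spread, not the error of a reaction energy. The coarser rule, worked on this step, gives -0.7 kcal/mol where the calculation has -0.3 kcal/mol: 0.4 kcal/mol apart, inside the coarser rule's margin of 1.4 kcal/mol. Worked with the class's median, 3.1 kcal/mol less 3.6 kcal/mol comes to -0.5 kcal/mol, 0.2 kcal/mol from the computed -0.3 kcal/mol, inside the class's margin of 0.3 kcal/mol; here the class's rule comes nearer.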